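Let us start with what you can read off the drawing. Here is the step as drawn: `COC(OC)/C(C)=[C:7]1/[CH2:3][C:8](=O)[O:9]1>>COC(OC)C(C)=[C:7]=[O:9].O=[C:8]=[CH2:3]`. On the left side you have a four-membered ring made of C7, C3, C8 and O9. Go round it atom by atom. C3 is a plain methylene group, bonded to C7 and to C8. C8 carries a carbonyl oxygen, and O9 is the ring oxygen that links C8 to C7. C7 bears no hydrogen: it has a double bond out of the ring, to a carbon that carries a methyl group and a dimethoxymethyl group. On the right side you find two separate molecules: `COC(OC)C(C)=[C:7]=[O:9]`, which keeps C7 and O9 along with all those groups, and `[CH2:3]=[C:8]=O`, which keeps C3 and C8 along with the carbonyl oxygen.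

Now compare the two sides. C3-C7 breaks and C8-O9 breaks, and you can see that these are opposite edges of the ring. The other two edges stay. In the drawing, C3-C8 rises to a double bond, and O9-C7 rises to a double bond as well.

As drawn, from left to right, this step is a [2+2] cycloreversion of a 4-alkylidene beta-lactone to two ketenes.

You need two conventions for the walk along the path. Energies are given in electronic energy at B3LYP-D3(BJ)/def2-SVP in the gas phase, unless something else is named, and a barrier is counted from the minimum at the reactant end of the path. Bond orders are Wiberg bond orders in the IAO basis.

Put your finger on C3-C7 and C8-O9, the two ring bonds that must go: 2% into the stretch of the path in which the bonds change, the electronic energy at B3LYP-D3(BJ)/def2-SVP in the gas phase stands at 19.9 kcal/mol above the minimum at the reactant end of the path; C3-C7 is 1.51 Å long (bond order 0.98), C8-O9 is 1.44 Å long (0.92).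

Do these two bonds change together, or one after the other? Along the path C3-C7 lags behind C8-O9.

Where along the stretch is each of them half changed? C8-O9 is half changed at 30% of the stretch of the path in which the bonds change, and C3-C7 is half changed at 68% of that stretch.

The path has a single stage.

Where does the transition state lie? The transition state comes at 57% of the stretch of the path in which the bonds change.

And how far have the two ring bonds changed by then? The two breaking bonds have made 58% of their change in bond order at the transition state, on average: by that measure (under 40% early, over 60% late) it is central; where it lies on the way, in per cent of the stretch, is another measure.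

How high is the top? You are looking at a barrier of 50.2 kcal/mol in electronic energy above the minimum at the reactant end of the path at B3LYP-D3(BJ)/def2-SVP in the gas phase. Beside it stands a barrier of 52.0 kcal/mol in electronic energy above the minimum at the reactant end of the path at ωB97M-V/def2-TZVP//B3LYP-D3(BJ)/def2-SVP in the gas phase.

Come back to C3-C7 and C8-O9 once more: 74% into the stretch of the path in which the bonds change, the electronic energy at B3LYP-D3(BJ)/def2-SVP in the gas phase stands at 47.2 kcal/mol above the minimum at the reactant end of the path; C3-C7 is 1.95 Å long (bond order 0.38), C8-O9 is 2.67 Å long (0.06).

At 74% of that stretch the path is not yet at its end: the energy there lies 22.5 kcal/mol above the minimum at the product end of the path. The step has a 24.7 kcal/mol reaction energy in electronic energy between the minima at the two ends of the path at B3LYP-D3(BJ)/def2-SVP in the gas phase.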